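We begin with what the forecaster could see: the two structures, the bonds that change, the level, the medium and the questions put to it. What it could not see was any number from the calculation. Let us put on the board what it had: `C[N-:2][N+:3]#[C:9]C(F)(F)F.C[C:1](C)=[CH:6]C1CC1>>C[N:2]1[N:3]=[C:9](C(F)(F)F)[C@@H:6](C2CC2)[C:1]1(C)C`. The step drawn here, read from left to right, is a 1,3-dipolar cycloaddition of a nitrile imine to an alkene. Partner A is `C[N-:2][N+:3]#[C:9]C(F)(F)F`, which bears N2, N3 and C9, and partner B is `C[C:1](C)=[CH:6]C1CC1`, which bears C1 and C6.

Let us read the drawing slowly. On the left, N2 carries a methyl group and a formal negative charge, and it is joined to N3, which carries the formal positive charge. N3 is triply bonded to C9, and C9 bears the trifluoromethyl group. In the other molecule, C1 bears two methyl groups and is double-bonded to C6, and C6 bears one hydrogen and the cyclopropyl ring. On the right, two new bonds stand in the drawing, C9-C6 and N2-C1, and they close a five-membered ring of N2, N3, C9, C6 and C1. C6-C1 drops to a single bond, and C9-N3 is drawn double in the product.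

Now the reasoning from those structures alone. The forecaster reasoned that the trifluoromethyl group on C9 made the dipole electron-poor and its carbon end the electrophilic one. It reasoned that C6 carried a single substituent and was the exposed end of the alkene. The C9-C6 bond should therefore be the shorter forming bond at the transition state. The N2-C1 bond should stay long, because C1 carries two methyl groups. The forecaster thought that partner A was a reactive dipole. It reasoned that the trifluoromethyl group lowered the dipole's accepting orbital towards an electron-donating alkene. It expected the two methyl groups on C1 and the lost conjugation of the cyclopropyl ring to work against this. The forecaster judged the balance of these and named a barrier above the complex of the two partners. The forecaster expected both forming bonds to be still long at the transition state, and it concluded that a strongly exothermic ring closure should have an early transition state.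

Now we turn to the calculation and walk along the path. Along the path the bonds change in one stage. The saddle point has a single imaginary frequency of 290i cm-1. Let us take the two forming contacts one at a time. The optimised structure has a C9-C6 distance of 2.32 Å at the transition state, and the forecast of 2.20 Å for C9-C6 was 0.12 Å too short, which counts as a hit. For the other contact, the saddle point has an N2-C1 distance of 2.55 Å; the forecast of 2.52 Å for N2-C1 was 0.03 Å too short, which counts as a hit. In the closed ring the same pairs of atoms stand at a C9-C6 distance of 1.51 Å at the product end of the path and an N2-C1 distance of 1.49 Å. The motion across the saddle point divides between the two contacts: C9-C6 makes up 62% of the stretching of the two forming bonds in the imaginary mode, and N2-C1 makes up 38% of the stretching of the two forming bonds in the imaginary mode.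

Next we ask how much bonding the structure holds. By bond order is meant the Wiberg bond order in the IAO basis, by charge the IAO charge, at B3LYP-D3(BJ)/def2-SVP. The bond order of C9-C6 at the transition state, 0.23, is larger than that of N2-C1, 0.16. Around these two contacts the calculation has a C9-N3 bond order of 2.01 at the transition state, a C6-C1 bond order of 1.62 and an N2-N3 bond order of 1.51. How far have the forming bonds come? C9-C6 has made 24% of its change in bond order, and N2-C1 has made 17% of its change in bond order. On average the two forming bonds stand at 20% of their change in bond order, with a synchronicity of 0.84 at the transition state. As to the place of the saddle point on the path, the blind forecast that the transition state would be early holds: the transition state is early.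

We can also look at the frontier orbitals of the two partners on their own. Among them, the gap from the HOMO of partner B to the LUMO of partner A at B3LYP-D3(BJ)/def2-SVP, 4.6 eV, is smaller than the gap from the HOMO of partner A to the LUMO of partner B at B3LYP-D3(BJ)/def2-SVP, 7.6 eV.

The last question on the board is the energy. What follows is electronic energy at ωB97M-V/def2-TZVP on geometries from B3LYP-D3(BJ)/def2-SVP in the gas phase, with each barrier counted from the complex of the two partners, wherever nothing else is named. Across the whole step the calculation has a reaction energy of -70.1 kcal/mol at ωB97M-V/def2-TZVP//B3LYP-D3(BJ)/def2-SVP in the gas phase, in electronic energy, between the minima at the two ends of the path. Distorting the partners into their saddle-point shapes has a price: the electronic distortion energy of partner A at B3LYP-D3(BJ)/def2-SVP in the gas phase, 11.4 kcal/mol, is larger than that of partner B, 5.1 kcal/mol. Beside that cost stands an electronic interaction energy of -13.9 kcal/mol between the two distorted partners at the transition state at B3LYP-D3(BJ)/def2-SVP in the gas phase. Now the height itself. Level after level on the same structures (the saddle point and the minima on both sides, from B3LYP-D3(BJ)/def2-SVP), the barrier in electronic energy above the complex of the two partners in the gas phase reads 10.2 kcal/mol at B3LYP-D3(BJ)/def2-SVP, 9.5 kcal/mol at B3LYP-D3(BJ)/6-31G(d), 10.9 kcal/mol at B3LYP-D3(BJ)/def2-TZVP, 9.7 kcal/mol at PBE0-D3(BJ)/def2-SVP and 12.7 kcal/mol at ωB97M-V/def2-TZVP. The blind forecast of 11.0 kcal/mol for the barrier in electronic energy above the complex of the two partners at ωB97M-V/def2-TZVP//B3LYP-D3(BJ)/def2-SVP in the gas phase was 1.7 kcal/mol too low, which counts as a hit.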